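The terminal alkyne `COCC[C:1]#[CH:6]` carries a lone hydrogen on C6, and C1, its inner carbon, bears a two-carbon chain that ends in a methoxy group. That ether oxygen stands two methylene groups away from C1 and is drawn unchanged on both sides. The partner `C[S:7][OH:3]` has a methyl group on S7, and S7 is joined to O3, which holds H3.

Written as a whole, the step is `COCC[C:1]#[CH:6].C[S:7][OH:3]>>COCC[C:1](=[CH2:6])[S@:7](C)=[O:3]`. Reading the two sides against each other, C6-H3 forms, C1-S7 forms and O3-H3 breaks. H3 leaves oxygen for the terminal carbon, while sulfur, still carrying its methyl group, ends up on the carbon that bears the chain. The triple bond of the alkyne is drawn double on the right, and the O3-S7 bond goes from single to double. The step drawn here, read from left to right, is a syn addition of a sulfenic acid to an alkyne over five centres, giving the vinyl sulfoxide.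

The saddle point of this step and the minima on both sides were optimised at B3LYP-D3(BJ)/def2-SVP, and each other level named below is a single point on those structures. Three questions stand open. How high is the saddle point above the separated molecules? How much energy separates the two sides? And by how much do these two numbers differ from one level to the next?

Unless the sentence names something else, read every energy as electronic energy at B3LYP-D3(BJ)/def2-SVP in the gas phase and every barrier as measured from the separated molecules. Starting from `C#CCCOC` and `CSO`, the calculation gives a barrier of 8.2 kcal/mol at B3LYP-D3(BJ)/def2-SVP in the gas phase, in electronic energy, above the separated molecules. The passage to `C=C(CCOC)[S@](C)=O` comes with a reaction energy of -26.6 kcal/mol at B3LYP-D3(BJ)/def2-SVP in the gas phase, in electronic energy, between the separate, relaxed molecules of the two sides.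

Three other levels stand on these structures. M06-2X/6-311+G(d,p) is the one with a basis set of its own, and it comes first. What barrier does it return? On those geometries this level returns a barrier of 17.0 kcal/mol at M06-2X/6-311+G(d,p)//B3LYP-D3(BJ)/def2-SVP in the gas phase, in electronic energy, above the separated molecules. For the whole step, on the same geometries, it returns a reaction energy of -19.9 kcal/mol at M06-2X/6-311+G(d,p)//B3LYP-D3(BJ)/def2-SVP in the gas phase, in electronic energy, between the separate, relaxed molecules of the two sides. Going from B3LYP-D3(BJ)/def2-SVP to M06-2X/6-311+G(d,p)//B3LYP-D3(BJ)/def2-SVP, in electronic energy in the gas phase, raises the barrier, counted from the separated molecules, by 8.8 kcal/mol.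

Two levels remain, and they share a basis set. Take PBE0-D3(BJ)/def2-TZVP. On those geometries this level brings a barrier of 6.6 kcal/mol at PBE0-D3(BJ)/def2-TZVP//B3LYP-D3(BJ)/def2-SVP in the gas phase, in electronic energy, above the separated molecules. For the whole step, on the same geometries, it brings a reaction energy of -36.4 kcal/mol at PBE0-D3(BJ)/def2-TZVP//B3LYP-D3(BJ)/def2-SVP in the gas phase, in electronic energy, between the separate, relaxed molecules of the two sides. Going from B3LYP-D3(BJ)/def2-SVP to PBE0-D3(BJ)/def2-TZVP//B3LYP-D3(BJ)/def2-SVP, in electronic energy in the gas phase, lowers the barrier, counted from the separated molecules, by 1.6 kcal/mol.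

The remaining level is ωB97X-D/def2-TZVP. On those geometries this level brings a barrier of 14.0 kcal/mol at ωB97X-D/def2-TZVP//B3LYP-D3(BJ)/def2-SVP in the gas phase, in electronic energy, above the separated molecules. For the whole step, on the same geometries, it brings a reaction energy of -31.6 kcal/mol at ωB97X-D/def2-TZVP//B3LYP-D3(BJ)/def2-SVP in the gas phase, in electronic energy, between the separate, relaxed molecules of the two sides. Going from B3LYP-D3(BJ)/def2-SVP to ωB97X-D/def2-TZVP//B3LYP-D3(BJ)/def2-SVP, in electronic energy in the gas phase, raises the barrier, counted from the separated molecules, by 5.8 kcal/mol.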